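How high is the barrier for this step, given that I keep seeing different numbers for one saddle point?

Begin with the drawing: `C[C:4]1=[C:9](C(F)F)[CH2:5]S[CH2:1]1>>C[c:4]1[c:9](C(F)F)[cH:5]s[cH:1]1.[H][H]`. C1 and C5 are the two ring carbons bonded to sulfur, and each carries a hydrogen that leaves, H1 on C1 and H5 on C5. Next to them stand the two doubly bonded ring carbons: C4 bears a methyl group and is joined to C1, and C9 bears a difluoromethyl group and is joined to C5. C1-H1 and H5-C5 break, and H5-H1 forms. C5-C9 and C4-C1 rise to double bonds, and C9-C4 drops to a single bond.

As drawn, from left to right, this step is a loss of dihydrogen from a five-membered ring (a 1,4-elimination across the ring).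

From the structures alone, a forecaster reasoned that two strong carbon-hydrogen bonds had to break before the new ring paid anything back. It judged that the effects of the methyl and difluoromethyl groups nearly cancel. It thought that sulfur should help slightly at C1 and C5. The forecaster expected the step to end uphill, with the new ring repaying much of the cost of those two bonds.

Now for the energies. The setting, unless another is named: electronic energy, ωB97M-V/def2-TZVP//B3LYP-D3(BJ)/def2-SVP, the gas phase, with a barrier measured from the reactant at its lowest located minimum. The calculation gives a barrier of 64.3 kcal/mol at ωB97M-V/def2-TZVP//B3LYP-D3(BJ)/def2-SVP in the gas phase, in electronic energy, above the reactant at its lowest located minimum. The blind forecast of 48.0 kcal/mol for the barrier in electronic energy above the reactant at its lowest located minimum at ωB97M-V/def2-TZVP//B3LYP-D3(BJ)/def2-SVP in the gas phase came out 16.3 kcal/mol too low.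

That is the bare electronic energy, and the other kinds of energy follow from it one at a time. Adding the zero-point term yields a barrier of 59.5 kcal/mol at ωB97M-V/def2-TZVP//B3LYP-D3(BJ)/def2-SVP in the gas phase, in electronic energy with zero-point energy, above the reactant at its lowest located minimum. Enthalpy comes next, with a barrier of 59.0 kcal/mol at ωB97M-V/def2-TZVP//B3LYP-D3(BJ)/def2-SVP in the gas phase, in enthalpy, above the reactant at its lowest located minimum. The free energy stands at a barrier of 60.0 kcal/mol at ωB97M-V/def2-TZVP//B3LYP-D3(BJ)/def2-SVP in the gas phase, in free energy (harmonic, 1 atm), above the reactant at its lowest located minimum.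

The standard state of a free energy says at what fixed pressure or concentration each species is taken to be present. Treating the low modes separately and changing that standard state yields a barrier of 59.9 kcal/mol at ωB97M-V/def2-TZVP//B3LYP-D3(BJ)/def2-SVP in the gas phase, in free energy (low modes after Grimme, 1 M), above the reactant at its lowest located minimum.

Now hold the structures still and change the method: keeping the structures of the saddle point and of the minima on both sides as B3LYP-D3(BJ)/def2-SVP gave them, the barrier in electronic energy above the reactant at its lowest located minimum in the gas phase is 61.1 kcal/mol at B3LYP-D3(BJ)/def2-SVP, 61.7 kcal/mol at B3LYP-D3(BJ)/def2-TZVP, 65.4 kcal/mol at M06-2X/def2-TZVP, 66.1 kcal/mol at ωB97X-D/def2-SVP and 64.3 kcal/mol at ωB97M-V/def2-TZVP. Take one method against the one that made the geometries: going from B3LYP-D3(BJ)/def2-SVP to M06-2X/def2-TZVP//B3LYP-D3(BJ)/def2-SVP, in electronic energy in the gas phase, raises the barrier, counted from the reactant at its lowest located minimum, by 4.3 kcal/mol.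

Last comes a continuum around the molecule: at B3LYP-D3(BJ)/def2-SVP, in electronic energy, the SMD (solvation model based on density) continuum model of acetonitrile in place of the gas phase raises the barrier, counted from the reactant at its lowest located minimum, by 1.2 kcal/mol.

Finally, consider where the step leads. The path closes with a reaction energy of 15.8 kcal/mol at ωB97M-V/def2-TZVP//B3LYP-D3(BJ)/def2-SVP in the gas phase, in electronic energy, between the minima at the two ends of the path. The blind forecast of 8.0 kcal/mol for the reaction energy in electronic energy between the separate, relaxed molecules of the two sides at ωB97M-V/def2-TZVP//B3LYP-D3(BJ)/def2-SVP in the gas phase came out 8.3 kcal/mol too low.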